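`c1ccc([C:8]([CH2:5][O:6][CH:9]=[CH2:1])=[CH2:4])nc1`

Two bonds carry this rearrangement: C1-C4 forms, and O6-C5 breaks. Read it off the starting material `c1ccc([C:8]([CH2:5][O:6][CH:9]=[CH2:1])=[CH2:4])nc1`. O6 joins the methylene C5 to the vinyl carbon C9, and C9 holds the terminal methylene C1. On the other side, C5 hangs on C8, which bears the pyridyl ring and the terminal methylene C4. In the product `c1ccc([C:8](=[CH2:5])[CH2:4][CH2:1][CH:9]=[O:6])nc1` the two former alkene ends are joined and the oxygen belongs to an aldehyde. The other four bonds of the chain change their order in the same step. C9-O6 rises to a double bond, and C5-C8 rises to a double bond. C1-C9 drops to a single bond, and C8-C4 drops to a single bond.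

At the saddle point the reacting atoms form a ring of six atoms, in a boat shape. That structure and the minima on both sides were optimised at B3LYP-D3(BJ)/def2-SVP; every other level named below is a single point on those geometries.

How high is the climb to that saddle point, and what does each of the other levels make of it? A word on conventions comes before any energy: unless something else is named, an energy here is an electronic energy at B3LYP-D3(BJ)/def2-SVP in the gas phase, and a barrier is counted from the reactant at its lowest located minimum.

For the barriers, on the geometries optimised at B3LYP-D3(BJ)/def2-SVP, the saddle point's and those of the minima on both sides, the barrier in electronic energy above the reactant at its lowest located minimum in the gas phase comes to 31.2 kcal/mol at B3LYP-D3(BJ)/def2-SVP, 29.3 kcal/mol at B3LYP-D3(BJ)/def2-TZVP, 36.5 kcal/mol at M06-2X/6-311+G(d,p), 37.4 kcal/mol at M06-2X/6-31G(d), 34.4 kcal/mol at PBE0-D3(BJ)/def2-SVP and 36.2 kcal/mol at ωB97X-D/def2-TZVP.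

What does the step give back once the aldehyde is made? The geometry's own level finds a -16.9 kcal/mol reaction energy in electronic energy between the separate, relaxed molecules of the two sides at B3LYP-D3(BJ)/def2-SVP in the gas phase. The next level in the same order yields a -16.9 kcal/mol reaction energy in electronic energy between the separate, relaxed molecules of the two sides at B3LYP-D3(BJ)/def2-TZVP//B3LYP-D3(BJ)/def2-SVP in the gas phase. Then comes a -16.1 kcal/mol reaction energy in electronic energy between the separate, relaxed molecules of the two sides at M06-2X/6-311+G(d,p)//B3LYP-D3(BJ)/def2-SVP in the gas phase. The companion single point has a -16.4 kcal/mol reaction energy in electronic energy between the separate, relaxed molecules of the two sides at M06-2X/6-31G(d)//B3LYP-D3(BJ)/def2-SVP in the gas phase. After it stands a -18.0 kcal/mol reaction energy in electronic energy between the separate, relaxed molecules of the two sides at PBE0-D3(BJ)/def2-SVP//B3LYP-D3(BJ)/def2-SVP in the gas phase. The list closes with a -18.3 kcal/mol reaction energy in electronic energy between the separate, relaxed molecules of the two sides at ωB97X-D/def2-TZVP//B3LYP-D3(BJ)/def2-SVP in the gas phase.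

Now the shifts of the barrier against the geometry's own level, in the same order. Going from B3LYP-D3(BJ)/def2-SVP to B3LYP-D3(BJ)/def2-TZVP//B3LYP-D3(BJ)/def2-SVP, in electronic energy in the gas phase, lowers the barrier, counted from the reactant at its lowest located minimum, by 2.0 kcal/mol. Going from B3LYP-D3(BJ)/def2-SVP to M06-2X/6-311+G(d,p)//B3LYP-D3(BJ)/def2-SVP, in electronic energy in the gas phase, raises the barrier, counted from the reactant at its lowest located minimum, by 5.2 kcal/mol. Going from B3LYP-D3(BJ)/def2-SVP to M06-2X/6-31G(d)//B3LYP-D3(BJ)/def2-SVP, in electronic energy in the gas phase, raises the barrier, counted from the reactant at its lowest located minimum, by 6.1 kcal/mol. Going from B3LYP-D3(BJ)/def2-SVP to PBE0-D3(BJ)/def2-SVP//B3LYP-D3(BJ)/def2-SVP, in electronic energy in the gas phase, raises the barrier, counted from the reactant at its lowest located minimum, by 3.1 kcal/mol. Going from B3LYP-D3(BJ)/def2-SVP to ωB97X-D/def2-TZVP//B3LYP-D3(BJ)/def2-SVP, in electronic energy in the gas phase, raises the barrier, counted from the reactant at its lowest located minimum, by 5.0 kcal/mol.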